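`COC[C@:7]1([Cl:5])[N:3]=[N:9]1>>COC[C:7][Cl:5].[N:3]#[N:9]`

`FC(F)(F)OC[C@@:7]1([Cl:5])[N:3]=[N:9]1>>FC(F)(F)OC[C:7][Cl:5].[N:3]#[N:9]`

Read from left to right, both reactions drawn here are of one class: each is a loss of dinitrogen from a diazirine to a carbene.

The reacting core is identical in the methoxy member and the trifluoromethoxy member: a three-membered ring of one carbon, C7, and two nitrogens, N3 and N9, with a double bond between the nitrogens. Outside the ring, C7 carries a chlorine, Cl5, and a methylene carbon. In both reactions two bonds break, C7-N3 and C7-N9, and no new bond forms between atoms that were apart. N3 and N9 stay joined to each other and come away as dinitrogen, drawn with a triple bond. The other product is the carbene, in which C7 has two neighbours left: Cl5 and the methylene carbon. The one group that is changed hangs on that methylene carbon. In the methoxy member it is an oxygen bearing a methyl group; in the trifluoromethoxy member it is an oxygen bearing a carbon with three fluorines. The changed group therefore stands on no reacting atom and on no ring atom: the methylene carbon lies between it and C7, and its oxygen is two bonds from C7. It is carried unchanged into the carbene.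

The kind of energy and the medium stay the same throughout: electronic energy, in the gas phase; a barrier means, for both members, the height above the reactant at its lowest located minimum; gaps of 1.0 kcal/mol or less are left uncalled; each structure is the one optimised at B3LYP-D3(BJ)/def2-SVP, whatever the level of its energy.

The methoxy member comes to a barrier of 33.3 kcal/mol at B3LYP-D3(BJ)/def2-SVP, the trifluoromethoxy member to one of 31.8 kcal/mol: the two lie 1.5 kcal/mol apart, and the trifluoromethoxy member has the lower barrier.

At B3LYP-D3(BJ)/def2-TZVP the calculation gives 28.6 kcal/mol for the methoxy member and 26.5 kcal/mol for the trifluoromethoxy member: the two lie 2.1 kcal/mol apart, and the trifluoromethoxy member has the lower barrier.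

With the change of level the methoxy member's barrier moves by -4.7 kcal/mol and the trifluoromethoxy member's by -5.3 kcal/mol: the gap (the trifluoromethoxy member's barrier less the methoxy member's) goes from -1.5 kcal/mol to -2.1 kcal/mol and so moves by 0.6 kcal/mol.

Taking the counted pairs of the class together, 102 pairs of 78 reactions, a barrier's move has a median size of 4.3 kcal/mol, a gap's move one of 0.3 kcal/mol, and eight of ten gaps move by no more than 0.7 kcal/mol; among the 60 pairs with a called gap at B3LYP-D3(BJ)/def2-SVP the order is the same at B3LYP-D3(BJ)/def2-TZVP for 58, the other way round for none and too close to call for 2; this pair is one of those counted.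

Should a further pair of this class come up, the gap at B3LYP-D3(BJ)/def2-SVP carries over to B3LYP-D3(BJ)/def2-TZVP as it is, within 0.7 kcal/mol in eight cases of ten; a single barrier is another matter: its median move, 4.3 kcal/mol, is at least twice the gap's, 0.3 kcal/mol; how true either level is lies outside these numbers.

Worked on this pair: a move of 0.6 kcal/mol, within the allowance of 0.7 kcal/mol; and the order stands: the lower barrier is the trifluoromethoxy member's at B3LYP-D3(BJ)/def2-SVP and at B3LYP-D3(BJ)/def2-TZVP.

How often such an estimate holds was counted on some computed cases of the class; for further cases it may hold less often.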